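At first sight of the two structures the forecaster judged this step to be a carbonyl-ene reaction with a poor partner on the carbonyl side. Of the two molecules, partner A is `[CH2:8]=[CH:1][CH3:4]`, which bears C1, C4, H4 and C8, and partner B is `N[C:9](=[O:2])O`, which bears O2 and C9. C9 bears an amino group, a hydroxyl group and the doubly bonded O2. C4 is the methyl carbon of partner A, and C1 joins it to the terminal alkene carbon C8. The bonds C9-C8 and O2-H4 form, and C4-H4 breaks. C4-C1 rises to a double bond, while C1-C8 and C9-O2 each drop to a single bond. The reacting atoms C9, O2, H4, C4, C1 and C8 form a ring of six atoms at the transition state.

The forecaster reasoned that the amino and hydroxyl groups on C9 would each feed lone-pair density into the carbonyl and would strongly reduce its electrophilicity. It reasoned that attack at C9 would give up that stabilisation and would leave a tetrahedral carbon with little to hold it together. Partner A was thought to be unactivated too, with no substituent to weaken the allylic bond from C4 to H4. The forecaster therefore expected a product of high energy and a barrier above what a reactive aldehyde would need. It guessed one figure for that barrier.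

The forecaster pictured a late transition state because the product would lie high in energy. The loss of carbonyl stabilisation should pay off only once the new bonds were largely made, and that too would point to a late transition state. It expected the hydrogen transfer to be far along, with C4-H4 considerably stretched and O2-H4 already short, and it guessed a length for each of these two bonds.

In the calculation, the path has a single stage, and the transition state on it has a single imaginary frequency of 1561i cm-1. The carbon side of the hydrogen transfer is the place to begin. The computed path has C4-H4 at 1.10 Å at the reactant end of the path and C4-H4 at 1.38 Å at the transition state. The forecast of 1.40 Å for C4-H4 came out 0.02 Å too long, which counts as a hit. The oxygen side comes next, where the calculation has O2-H4 at 0.97 Å at the product end of the path and O2-H4 at 1.25 Å at the transition state. The forecast of 1.20 Å for O2-H4 came out 0.05 Å too short, which counts as a hit. The new bond between the two carbons stands at C9-C8 at 2.08 Å, and the optimised product has C9-C8 at 1.55 Å at the product end of the path.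

The motion behind the imaginary frequency can be divided among the three bonds. Of the stretching of the three forming and breaking bonds in the imaginary mode, O2-H4 makes up 50%, and of the stretching of the three forming and breaking bonds in the imaginary mode, C4-H4 makes up 48%. Of the stretching of the three forming and breaking bonds in the imaginary mode, C9-C8 makes up 1%.

Lengths alone leave open how far each bond has come, and bond orders address that question; by bond order is meant the Wiberg bond order in the IAO basis, by charge the IAO charge, at B3LYP-D3(BJ)/def2-SVP. The transition state carries C9-C8 with a bond order of 0.43 at the transition state, O2-H4 with a bond order of 0.42 and C4-H4 with a bond order of 0.42. The bonds drawn as double or becoming double appear as C1-C8 with a bond order of 1.44, C4-C1 with a bond order of 1.38 and C9-O2 with a bond order of 1.34. Measured against both ends of the path, C9-C8 has made 45% of its change in bond order, and O2-H4 has made 50% of its change in bond order. C4-H4 has made 56% of its change in bond order. On average the three forming and breaking bonds stand at 51% of their change in bond order. As to the character of the transition state, the blind forecast that the transition state would be late does not hold: the saddle point is central.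

The frontier orbitals of the two partners are the next thing to consider, and the gap from the HOMO of partner B to the LUMO of partner A at B3LYP-D3(BJ)/def2-SVP, 7.9 eV, is larger than the gap from the HOMO of partner A to the LUMO of partner B at B3LYP-D3(BJ)/def2-SVP, 7.4 eV. Charge comes after them. Partner A has given up 0.16 e of charge at the transition state, and partner B has taken up 0.16 e of charge at the transition state. The moving atom H4 carries 0.15 e on H4 at the reactant end of the path and 0.27 e on H4 at the transition state. The carbonyl carbon has 0.59 e on C9 at the reactant end of the path and 0.53 e on C9 at the transition state.

Energies remain, and unless something else is named, an energy here is an electronic energy at ωB97M-V/def2-TZVP on geometries from B3LYP-D3(BJ)/def2-SVP in the gas phase, and a barrier is counted from the separated molecules. Deforming the two molecules is the opening item of the account, and the electronic distortion energy of partner A at B3LYP-D3(BJ)/def2-SVP in the gas phase, 41.3 kcal/mol, is larger than that of partner B, 35.3 kcal/mol. The 41.3 kcal/mol of electronic energy to distort partner A, the 35.3 kcal/mol of electronic energy to distort partner B and the electronic interaction energy of -26.3 kcal/mol between them add up to the barrier of 50.3 kcal/mol in electronic energy above the separated molecules at B3LYP-D3(BJ)/def2-SVP in the gas phase. The closing figure from the calculation is a barrier of 55.3 kcal/mol in electronic energy above the separated molecules at ωB97M-V/def2-TZVP//B3LYP-D3(BJ)/def2-SVP in the gas phase. The blind forecast of 48.0 kcal/mol for the barrier in electronic energy above the separated molecules at ωB97M-V/def2-TZVP//B3LYP-D3(BJ)/def2-SVP in the gas phase came out 7.3 kcal/mol too low.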